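`CO[C:2]1=[N:5][C@@H:9]([Si](C)(C)C)[CH2:1]1`

You have four bonds to watch, C1-C9, C1-C2, C2-N5 and N5-C9, in this reaction: `CO[C:2]1=[N:5][C@@H:9]([Si](C)(C)C)[CH2:1]1>>CO[C:2](/[N:5]=[CH:9]\[Si](C)(C)C)=[CH2:1]`. As drawn, from left to right, this step is a four-electron ring opening of a 1-azetine.

What is the reactant? It is a ring of four atoms, with C2 bound to C1 and N5, and C9 bound to N5 and C1. C2 and N5 share the one double bond of the ring. What sits on each ring atom? C2 carries a methoxy group through its oxygen and bears no hydrogen. N5 has nothing beyond its ring bonds. C1 is a methylene carbon with two hydrogens. C9 bears one hydrogen and a trimethylsilyl group, attached through silicon, and it is the one stereocentre of the molecule.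

Which bond breaks? C1-C9 breaks, the single bond between the methylene carbon and the carbon that holds the silicon. How many bonds form between atoms that start apart? None: the other three changes are changes of order between atoms already bonded. C1-C2 rises to a double bond. N5-C9 rises to a double bond. C2-N5 drops to a single bond. As drawn, the methoxy group and the trimethylsilyl group stay on the carbons that carry them in the reactant.

What is new in the product? The ring is gone, C1 now stands as a methylene end of an open chain, and C9 is a stereocentre no more. The drawing places C2 and the silicon atom cis across N5-C9.

In this class one molecule passes through the saddle point; level, geometries and harmonic frequencies: B3LYP-D3(BJ)/def2-SVP, gas phase; both barriers count from the reactant at its lowest located minimum. Added here is the change in zero-point energy, the energy that a molecule's vibrations keep even at absolute zero. In electronic energy 33.4 kcal/mol, with zero-point energy 31.7 kcal/mol: this reaction's correction comes to -1.7 kcal/mol. Four in five of 329 counted reactions of the class show a correction from -2.1 kcal/mol to -1.5 kcal/mol, median -1.8 kcal/mol. Among these reactions a correction of -1.8 kcal/mol brought the electronic barrier to the one with zero-point energy, within a margin of 0.3 kcal/mol, in at least four cases in five. What the median correction gives here, 31.6 kcal/mol, misses the computed 31.7 kcal/mol by 0.1 kcal/mol: inside the margin.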